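`CCO[C@H:2]([CH:3]=[CH2:4])[O:1][C:7](OC)=[CH2:8]`

The same chain of six atoms, C8, C7, O1, C2, C3 and C4, runs through both `CCO[C@H:2]([CH:3]=[CH2:4])[O:1][C:7](OC)=[CH2:8]` and `CO[C:7]([O:1][C@@H:2](c1ccncc1)[CH:3]=[CH2:4])=[CH2:8]`. In each reactant C7 carries a methoxy group and a methylene end, C8, and is joined through O1 to C2, and C2 carries a vinyl group, C3 and C4. The reaction is also the same, `CCO[C@H:2]([CH:3]=[CH2:4])[O:1][C:7](OC)=[CH2:8]>>CCO/[CH:2]=[CH:3]/[CH2:4][CH2:8][C:7](OC)=[O:1]` in one case and `CO[C:7]([O:1][C@@H:2](c1ccncc1)[CH:3]=[CH2:4])=[CH2:8]>>CO[C:7](=[O:1])[CH2:8][CH2:4]/[CH:3]=[CH:2]/c1ccncc1` in the other. C8-C4 forms and O1-C2 breaks in the same step, while C7-O1 rises to a double bond, C2-C3 rises to a double bond, C8-C7 drops to a single bond and C3-C4 drops to a single bond. The reacting atoms form a ring of six atoms at the transition state, a boat in both reactions.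

One group differs, and it sits on C2: an ethoxy group in one member, a 4-pyridyl group in the other. C2 is itself a reacting atom: it loses its bond to O1. How high is the barrier with each group? Does the bond at C2 differ between the two transition states, and does the new bond between C4 and C8 differ as well?

For what follows, energies are given in electronic energy at ωB97M-V/def2-TZVP//B3LYP-D3(BJ)/def2-SVP in the gas phase and a barrier is counted from the reactant at its lowest located minimum, unless something else is named. In the calculation, going from the 4-pyridyl member to the ethoxy member lowers the barrier in electronic energy above the reactant at its lowest located minimum at ωB97M-V/def2-TZVP//B3LYP-D3(BJ)/def2-SVP in the gas phase by 3.4 kcal/mol, from 25.2 kcal/mol to 21.8 kcal/mol. A second pair of barriers stands beside these: the barrier in electronic energy above the reactant at its lowest located minimum at B3LYP-D3(BJ)/def2-SVP in the gas phase for the 4-pyridyl member, 19.1 kcal/mol, is higher than that for the ethoxy member, 14.8 kcal/mol.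

Now the two transition states, taken bond by bond. The group stands on C2, and the bond to ask about is O1-C2. How long is it? O1-C2 at the transition state of the ethoxy member, 1.94 Å, is longer than that bond at the transition state of the 4-pyridyl member, 1.87 Å. Bond changes can also be put on a scale: the bond orders are of Wiberg's kind, in the IAO basis, at B3LYP-D3(BJ)/def2-SVP. How far has O1-C2 come at each transition state? The share of its change in bond order that O1-C2 has made at the transition state of the 4-pyridyl member, 48%, is smaller than that at the transition state of the ethoxy member, 56%. The bond at the other end of the ring, C8-C4, is the next question. The two members are about the same in the C8-C4 distance and the share of its change in bond order that C8-C4 has made, all at the transition state. Within each member, which of the two bonds has come further? At the transition state of the 4-pyridyl member, C8-C4 is less advanced than O1-C2, and O1-C2 is further along than C8-C4 at the transition state of the ethoxy member. Along the whole path, the transition state is early in both members. Where does the step end? For `CCO/[CH:2]=[CH:3]/[CH2:4][CH2:8][C:7](=[O:1])OC` and `CO[C:7](=[O:1])[CH2:8][CH2:4]/[CH:3]=[CH:2]/c1ccncc1`, the reaction energy in electronic energy between the reactant and the product, each at its lowest located minimum at ωB97M-V/def2-TZVP//B3LYP-D3(BJ)/def2-SVP in the gas phase for the ethoxy member, -35.7 kcal/mol, is higher than that for the 4-pyridyl member, -38.5 kcal/mol. How does the barrier go with the O1-C2 distance at the transition state?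

In this pair the lower barrier in electronic energy above the reactant at its lowest located minimum at ωB97M-V/def2-TZVP//B3LYP-D3(BJ)/def2-SVP in the gas phase goes with the longer O1-C2 distance at the transition state.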